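Which bonds change in this ring, and how high is the barrier of the step?

Start with the groups on the ring, in the reaction as drawn: `CC[n:5]1[n:9][c:3](-c2ccc(C(=O)OC)cc2)[o:7][c:2]1=O>>CC[N-:5][N+:9]#[C:3]c1ccc(C(=O)OC)cc1.O=[C:2]=[O:7]`.

The step drawn here, read from left to right, is a loss of carbon dioxide from a 1,3,4-oxadiazol-2(3H)-one to a nitrile imine.

The reactant `CC[n:5]1[n:9][c:3](-c2ccc(C(=O)OC)cc2)[o:7][c:2]1=O` is a five-membered ring. Its atoms run N5, N9, C3, O7, C2 and back to N5. N5 carries an ethyl group and is joined to N9 by a single bond. C3 is joined to N9 by a double bond and to O7 by a single bond, and it carries a benzene ring with a methyl ester group in the para position. C2 is a carbonyl carbon, with its exocyclic oxygen on a double bond and single bonds to O7 and N5.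

Two ring bonds break in this step: C3-O7 and N5-C2. The ring falls into two fragments, one holding C2 and O7, the other the open chain of C3, N9 and N5.

In the carbon dioxide `O=[C:2]=[O:7]`, C2-O7 rises to a double bond, and C2 now bears two doubly bound oxygens. In the open chain `CC[N-:5][N+:9]#[C:3]c1ccc(C(=O)OC)cc1`, C3-N9 rises to a triple bond. N9 now bears a formal positive charge. N5 bears a formal negative charge, with the ethyl group and N9 as its two neighbours. C3 now has N9 and the benzene ring as its neighbours.

Measured from the reactant at its lowest located minimum, the two barriers share one level, B3LYP-D3(BJ)/def2-SVP in the gas phase, which also gave geometries and harmonic frequencies; in this class one molecule passes through the saddle point.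

At absolute zero the vibrations still hold energy, the zero-point energy; its change up to the saddle point corrects the electronic barrier.

With zero-point energy the barrier of this step reads 51.8 kcal/mol, in electronic energy 55.0 kcal/mol: they differ by the correction, -3.2 kcal/mol.

In the 92 steps counted for this class the median correction is -3.3 kcal/mol, four in five from -3.6 kcal/mol to -3.0 kcal/mol; this step's correction lies inside that range.

For a further step of the class: its electronic barrier less 3.3 kcal/mol, margin 0.3 kcal/mol: enough in at least four of five counted steps.

For this step the median correction gives 51.7 kcal/mol, the computed barrier 51.8 kcal/mol: a gap of 0.1 kcal/mol, inside the margin.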